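Let us start with what is drawn on the board. The reactant is `[H]/[N:6]=[CH:4]/[C:7](C)=[C:8]=[N:3][CH2:9]C`. N3 is joined on one side to C8 and on the other to C9, and C9 bears a methyl group and the hydrogen H9. C8 is joined to C7, which carries a methyl group of its own and the carbon C4. C4 is doubly bonded to N6, a terminal nitrogen that bears one hydrogen. The product is `C/[C:7]([C:8]1=[N:3][CH:9]1C)=[CH:4]/[NH2:6]`. It holds a three-membered ring made of C8, N3 and C9, and N6 has become an amino group.

We read the bond changes off the two drawings. C9-C8 forms, and that is what makes the small ring. N6-H9 forms and C9-H9 breaks, so H9 moves from carbon to the nitrogen at the other end of the chain. C4-N6 drops to a single bond, C7-C4 rises to a double bond, and C7-C8 drops to a single bond. At the transition state six of the seven named atoms form a ring, and one bond outside it changes in its computed order, though that bond is drawn alike in reactant and product.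

Before we look at any number, here is what a forecaster made of the structures alone. The forecaster reasoned that the hydrogen transfer is the driving motion. It reasoned that electron density would build on C9 and N3 once H9 had largely gone, and that the ring closure would then follow with no great resistance. The hydrogen was therefore expected to reach N6 before C9 closes onto C8. The saddle point should then look like the product, with the path expected to run in two stages over one saddle point. The forecaster thought that the climb would be costly, since a long hydrogen shift from a carbon that it mistakenly took to be unactivated (C9 is in fact aza-allylic, next to the N3-C8 double bond) would be paired with the making of a three-membered ring.

Now we walk along the path, and we need two conventions. For the energies, the level is B3LYP-D3(BJ)/def2-SVP in the gas phase and the energies are given in electronic energy, unless something else is named; a barrier is counted from the minimum at the reactant end of the path. For the bonds, bond orders are Wiberg bond orders in the IAO basis.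

We stop on the way up and look at the three atoms around H9 and at the gap between C9 and C8: at 25% of the stretch of the path in which the bonds change the electronic energy at B3LYP-D3(BJ)/def2-SVP in the gas phase is 36.0 kcal/mol above the minimum at the reactant end of the path, with C9-C8 at 2.05 Å (bond order 0.16), N6-H9 at 1.96 Å (0.07), C9-H9 at 1.11 Å (0.86).

Where is the top? In the calculation the transition state comes at 70% of the stretch of the path in which the bonds change. The path's own summit corresponds to a barrier of 45.6 kcal/mol in electronic energy above the minimum at the reactant end of the path at B3LYP-D3(BJ)/def2-SVP in the gas phase. A single-point energy on the same geometry yields a barrier of 46.2 kcal/mol in electronic energy above the minimum at the reactant end of the path at ωB97M-V/def2-TZVP//B3LYP-D3(BJ)/def2-SVP in the gas phase. On the height, the blind forecast of 43.0 kcal/mol for the barrier in electronic energy above the minimum at the reactant end of the path at B3LYP-D3(BJ)/def2-SVP in the gas phase lies 2.6 kcal/mol under the calculated value.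

Next we look just beyond the summit, again at H9 between its two partners and at the closing ring: at 75% of the stretch of the path in which the bonds change the electronic energy at B3LYP-D3(BJ)/def2-SVP in the gas phase is 44.5 kcal/mol above the minimum at the reactant end of the path, with C9-C8 at 1.66 Å (bond order 0.61), N6-H9 at 1.41 Å (0.41), C9-H9 at 1.36 Å (0.41).

What about the two bonds to H9? The computed bond orders say that along the path C9-H9 and N6-H9 change together. Concerning the sequence of hydrogen arrival and ring closure, the blind forecast that N6-H9 would change before C9-C8 along the path has the numbers leaning against it: the bond orders at both stops put C9-C8 ahead, though not by enough on every measure for a firm call. As for the place of the saddle point, the forecast that the transition state would be late does not hold: judged by how far the bond changes have come, the transition state is central. The forecast that the path would run in two stages does not hold: along the path the bonds change in one stage.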